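`C[c:10]1[n:2][n:4][cH:1][n:7][n:8]1.COB(OC)[C:5]#[CH:9]>>COB(OC)[C:5]1=[CH:9][C@@H:1]2[N:4]=[N:2][C@@:10]1(C)[N:8]=[N:7]2`

`C[c:10]1[n:2][n:4][cH:1][n:7][n:8]1.[CH:5]#[CH:9]>>C[C@@:10]12[N:2]=[N:4][C@@H:1]([N:7]=[N:8]1)[CH:9]=[CH:5]2`

The two reactions drawn here belong to one class: read from left to right, each is a Diels-Alder reaction of an azine with an alkyne.

Same in both: the azine, a six-membered ring of four nitrogens and two carbons. Its nitrogens stand in two neighbouring pairs, N2 with N4 and N8 with N7, and the ring carbons C10 and C1 separate the pairs. C10 carries a methyl group, C1 a hydrogen. On the alkyne, C9 carries a hydrogen in both reactions.

Two bonds form, C10-C5 and C1-C9, so the alkyne adds across the two ring carbons, which face each other in the ring. No bond breaks as drawn. N2-N4 and N8-N7 each rise to a double bond. C10-N2, C10-N8, N4-C1 and N7-C1 each drop to a single bond. C5-C9, a triple bond in the alkyne, ends as a double bond.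

The one change is the group on C5. In the dimethoxyboryl member, C5 is bonded straight to a boron that carries two methoxy groups; in the hydrogen member, C5 carries a hydrogen. C5 is itself an atom that gains a bond, the one to C10, so the group sits directly on a reacting atom.

Both products are bicycles: C10 and C1 are the bridgeheads, joined by three two-atom bridges, N2-N4, N8-N7 and C5-C9.

Two barriers that lie 1.0 kcal/mol or less apart count as too close to call; the numbers compared are barriers at B3LYP-D3(BJ)/def2-SVP in the gas phase; either member's barrier starts from the separated molecules; one set of geometries, from B3LYP-D3(BJ)/def2-SVP, serves both kinds of energy, and the harmonic frequencies come from there too; to get the zero-point-corrected energy, the harmonic vibrations' zero-point energy is added to the electronic energy.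

For the dimethoxyboryl member the barrier in electronic energy is 10.2 kcal/mol, for the hydrogen member it is 14.2 kcal/mol; the dimethoxyboryl member's is the lower by 4.0 kcal/mol.

The dimethoxyboryl member's barrier stands at 11.6 kcal/mol and the hydrogen member's at 15.6 kcal/mol in the zero-point-corrected energy; between the two lies a gap of 4.0 kcal/mol, the dimethoxyboryl member being the lower.

The dimethoxyboryl member's barrier moves by +1.4 kcal/mol from electronic energy to the zero-point-corrected energy, the hydrogen member's by +1.4 kcal/mol: taken as the hydrogen member's barrier less the dimethoxyboryl member's, the gap is +4.0 kcal/mol before the change and after, the same to the tenth.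

With 100 pairs of 84 reactions of this class counted, the same change of the kind of energy moves a barrier by 1.2 kcal/mol in the median and a pair's gap by 0.2 kcal/mol, sizes without sign; eight of ten gaps move by 0.3 kcal/mol or less; the order that is called in electronic energy, in 46 pairs, stands in the zero-point-corrected energy in 46, is turned round in none and is too close to call in none; this pair is one of those counted.

Where a further pair of the class comes in, carry the gap over from electronic energy to the zero-point-corrected energy unchanged and allow 0.3 kcal/mol, which covers eight cases of ten; a single barrier is another matter: its median move, 1.2 kcal/mol, is at least twice the gap's, 0.2 kcal/mol; how true the harmonic treatment is lies outside these numbers.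

This pair's gap moves by 0.0 kcal/mol, within the allowance of 0.3 kcal/mol; the dimethoxyboryl member has the lower barrier in electronic energy and in the zero-point-corrected energy alike: the order holds.

How often such an estimate holds was counted on some computed cases of the class; for further cases it may hold less often.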